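What does this one step cost? I write it down before anything else: `O=C([O-])CN1C(=O)c2cc(Cl)ccc2N(Cc2ccc(Br)cc2F)[S@+:1]1[O-:6].[CH3:9][Cl:2]>>O=C([O-])CN1C(=O)c2cc(Cl)ccc2N(Cc2ccc(Br)cc2F)[S@+:1]1[O:6][CH3:9].[Cl-:2]`

I read the two sides. On the left, O6 carries a formal negative charge and S1 a formal positive one. S1 stands between two ring nitrogens. One nitrogen carries a side chain that ends in a carboxylate group. The other bears a benzyl group with bromine and fluorine on its ring. C9 carries three hydrogens and Cl2. On the right, O6 is bonded to C9, and chloride stands alone. So O6-C9 forms and C9-Cl2 breaks. That gives me my two bonds.

The step is a halide displacement at carbon by an anion.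

Now the transition state. How long are these two bonds there? The saddle point shows lengths of 1.78 Å for O6-C9 and 2.50 Å for C9-Cl2 at the saddle. I set beside those numbers C9-Cl2 measuring 1.79 Å at the reactant end of the path and O6-C9 measuring 1.46 Å at the product end.

What angle do O6, C9 and Cl2 make? The computed structure has O6-C9-Cl2 at 177° at the saddle.

Next I want the bonding itself, so I fix my measure: GFN2-xTB gave both the charges and the Wiberg bond orders. How much bonding do the two reacting contacts show? I find an O6-C9 bond order of 0.52 at the transition state and a C9-Cl2 bond order of 0.33. O6 also has its bond to sulfur, so I check that too, and I find an S1-O6 bond order of 1.43.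

Which partner gives electrons? I look at each in turn. The substrate has given up charge at the transition state. The chloromethane has taken up charge at the transition state.

Now I return to my question, the price.

Behind both geometries and energies stands a neural network potential named OrbMol v2.

For the height, gas-phase electronic energy is meant, counted from the two partners' complex, if nothing else is said. The calculation gives this step a 35.8 kcal/mol barrier. A single initial conformer lies behind the barrier. The potential imitates ωB97M-V with def2-TZVPD.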